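`O=[N+]([O-])c1ccc([C:5]#[N+:9][CH2-:4])cc1.C=[C:7]=[CH2:3]`

Start with what has to be made, and you can see the whole job in one line: two new bonds, C5-C7 and C4-C3, in the step `O=[N+]([O-])c1ccc([C:5]#[N+:9][CH2-:4])cc1.C=[C:7]=[CH2:3]>>C=[C:7]1[C:5](c2ccc([N+](=O)[O-])cc2)=[N:9][CH2:4][CH2:3]1`. What has to be broken? No bond comes apart in the drawing, C7-C3 drops to a single bond, and C5-N9 drops from a triple to a double bond.

Look at the left-hand partner, `[CH2-:4][N+:9]#[C:5]c1ccc([N+](=O)[O-])cc1`. C5 carries a benzene ring with a nitro group in the para position, and C5 is triple-bonded to N9. Which atoms hold the formal charges? N9 holds the plus charge, and C4, a methylene end bonded to N9, holds the minus charge. Now the right-hand partner, `C=[C:7]=[CH2:3]`: three carbons in a row, joined by two double bonds. C7 is the central carbon and C3 is one of the terminal carbons.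

Which atoms meet? You have just named them: C5 and C4, at the two ends of the chain through N9, take up the new bonds, and on the other side C7 and C3 are neighbours. What do you get from that? The product `C=[C:7]1[CH2:3][CH2:4][N:9]=[C:5]1c1ccc([N+](=O)[O-])cc1` holds a five-membered ring with one nitrogen in it. C5 keeps its aryl group, and C7 keeps its double bond to the other terminal carbon.

The step drawn here, read from left to right, is a 1,3-dipolar cycloaddition of a nitrile ylide to an alkene.

Three things are open for you: the height of the barrier, the place of the transition state, and how far the forming bonds have come there. A word on the energies: unless something else is named, barriers are counted from the complex of the two partners and given in electronic energy, in the gas phase, at B3LYP-D3(BJ)/def2-SVP. And a word on the bonds: the bond orders are of Wiberg's kind, in the IAO basis.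

Now take the two gaps, C5 to C7 and C4 to C3. 3% of the way along the stretch of the path in which the bonds change, the electronic energy at B3LYP-D3(BJ)/def2-SVP in the gas phase lies 6.5 kcal/mol above the complex of the two partners; C5-C7 measures 2.67 Å (bond order 0.06), C4-C3 measures 2.86 Å (0.06).

How high is the barrier? The calculation gives a barrier of 10.0 kcal/mol at B3LYP-D3(BJ)/def2-SVP in the gas phase, in electronic energy, above the complex of the two partners. Right beside it stands a barrier of 11.4 kcal/mol at ωB97M-V/def2-TZVP//B3LYP-D3(BJ)/def2-SVP in the gas phase, in electronic energy, above the complex of the two partners.

Where does the transition state lie? The transition state is reached at 30% of the stretch of the path in which the bonds change.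

And how far have the forming bonds come there? The two forming bonds have made 21% of their change in bond order at the transition state, on average: by that measure (under 40% early, over 60% late) it is early; where it lies on the way, in per cent of the stretch, is another measure.

The path runs in one stage.

Come back to C5-C7 and C4-C3 now. 99% of the way along the stretch of the path in which the bonds change, the electronic energy at B3LYP-D3(BJ)/def2-SVP in the gas phase lies 61.7 kcal/mol below the complex of the two partners; C5-C7 measures 1.61 Å (bond order 0.98), C4-C3 measures 1.76 Å (0.94). The point at 99% of that stretch is not the path's end: its energy stands 17.3 kcal/mol above the minimum at the product end of the path. The step as a whole has a -79.0 kcal/mol reaction energy at B3LYP-D3(BJ)/def2-SVP in the gas phase, in electronic energy, between the minima at the two ends of the path. On the same geometries the more reliable ωB97M-V/def2-TZVP gives this step a reaction energy of -86.2 kcal/mol.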